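A: People quote several barriers for one and the same step. Which number is the barrier here?

B: Let us begin with the drawing: `CCC(=O)[C:9]#[N+:2][S-:8].Fc1cccc([CH:6]=[O:3])c1>>CCC(=O)[C:9]1=[N:2][S:8][C@@H:6](c2cccc(F)c2)[O:3]1`. On the left, C9 carries a ketone carbonyl with its ethyl group and is triply bonded to N2, which bears the positive charge and holds S8 with its negative charge. In the partner, C6 carries a hydrogen and a phenyl ring with fluorine in the meta position, and it is doubly bonded to O3. The product holds a five-membered ring. C9-O3 and S8-C6 are its new bonds, O3-C6 drops to a single bond, and C9-N2 is drawn double.

The step drawn here, read from left to right, is a 1,3-dipolar cycloaddition of a nitrile sulfide to a carbonyl group.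

So we have three questions. How high is the saddle point between the two ends? How does that height move from one kind of energy to the next? Where does the step end?

The level is ωB97M-V/def2-TZVP//B3LYP-D3(BJ)/def2-SVP in the gas phase, the energies are given in electronic energy and a barrier is counted from the separated molecules, unless something else is named. On that footing, the calculation finds a barrier that comes to 5.1 kcal/mol in electronic energy above the separated molecules at ωB97M-V/def2-TZVP//B3LYP-D3(BJ)/def2-SVP in the gas phase.

Zero-point vibrations are the next thing to bring in. Going from electronic energy to electronic energy with zero-point energy at B3LYP-D3(BJ)/def2-SVP in the gas phase raises the barrier, counted from the separated molecules, by 1.2 kcal/mol. The step then has a barrier that comes to 6.3 kcal/mol in electronic energy with zero-point energy above the separated molecules at ωB97M-V/def2-TZVP//B3LYP-D3(BJ)/def2-SVP in the gas phase.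

Enthalpy is the next stop. Going from electronic energy to enthalpy at B3LYP-D3(BJ)/def2-SVP in the gas phase moves the barrier, counted from the separated molecules, by 0.7 kcal/mol: the two values count as about the same. Its value is a barrier that comes to 5.8 kcal/mol in enthalpy above the separated molecules at ωB97M-V/def2-TZVP//B3LYP-D3(BJ)/def2-SVP in the gas phase.

Now comes free energy. Going from electronic energy to free energy (harmonic, 1 atm) at B3LYP-D3(BJ)/def2-SVP in the gas phase raises the barrier, counted from the separated molecules, by 14.5 kcal/mol. For the full value, we arrive at a barrier that comes to 19.6 kcal/mol in free energy (harmonic, 1 atm) above the separated molecules at ωB97M-V/def2-TZVP//B3LYP-D3(BJ)/def2-SVP in the gas phase.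

The treatment of low modes after Grimme gives each vibration an entropy between that of a harmonic oscillator and that of a free rotor, closer to the rotor the softer the vibration, and it leaves zero-point energy and enthalpy harmonic. Going from electronic energy to free energy (low modes after Grimme, 1 atm) at B3LYP-D3(BJ)/def2-SVP in the gas phase raises the barrier, counted from the separated molecules, by 15.5 kcal/mol. With that treatment, the step has a barrier that comes to 20.6 kcal/mol in free energy (low modes after Grimme, 1 atm) above the separated molecules at ωB97M-V/def2-TZVP//B3LYP-D3(BJ)/def2-SVP in the gas phase.

The standard state is the remaining choice. Changing it gives a barrier that comes to 17.7 kcal/mol in free energy (harmonic, 1 M) above the separated molecules at ωB97M-V/def2-TZVP//B3LYP-D3(BJ)/def2-SVP in the gas phase. The counterpart is a barrier that comes to 18.7 kcal/mol in free energy (low modes after Grimme, 1 M) above the separated molecules at ωB97M-V/def2-TZVP//B3LYP-D3(BJ)/def2-SVP in the gas phase.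

Now to where the path leads. The step has a -28.5 kcal/mol reaction energy in electronic energy between the minima at the two ends of the path at ωB97M-V/def2-TZVP//B3LYP-D3(BJ)/def2-SVP in the gas phase. The calculation also finds a -16.4 kcal/mol reaction energy in electronic energy between the minima at the two ends of the path at B3LYP-D3(BJ)/def2-SVP in the gas phase.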